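`CC/[CH:7]=[N+:8](/C)[CH2-:1].C/[CH:9]=[CH:6]/CC#N`

Both reactions use the same alkene, `C/[CH:9]=[CH:6]/CC#N`, in which C6 bears the cyanomethyl group and C9 bears a methyl group. Both also use a dipole with the chain C1, N8, C7, a methylene end at C1 and a methyl group on N8. The ethyl reaction as drawn is `CC/[CH:7]=[N+:8](/C)[CH2-:1].C/[CH:9]=[CH:6]/CC#N>>CC[C@@H:7]1[N:8](C)[CH2:1][C@@H:9](C)[C@@H:6]1CC#N`. In each reaction two bonds form, C7-C6 and C1-C9, while C7-N8 drops to a single bond and C6-C9 drops to a single bond. Each product is a five-membered ring holding one nitrogen.

What differs? Only the group on C7: ethyl in `[CH2-:1]/[N+:8](C)=[CH:7]\CC` and vinyl in `C=C/[CH:7]=[N+:8](\[CH2-:1])C`. C7 gains a bond in the reaction, so the change sits directly on a reacting atom. What does that do to the barrier, and what does it do at the other end of the dipole?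

The barrier comes next, and unless the sentence names something else, read every energy as electronic energy at ωB97M-V/def2-TZVP on geometries from B3LYP-D3(BJ)/def2-SVP in the gas phase and every barrier as measured from the separated molecules. As computed, going from the vinyl member to the ethyl member raises the barrier in electronic energy above the separated molecules at ωB97M-V/def2-TZVP//B3LYP-D3(BJ)/def2-SVP in the gas phase by 1.1 kcal/mol, from 3.3 kcal/mol to 4.4 kcal/mol. The geometries carry a second pair of barriers, and the barrier in electronic energy above the separated molecules at B3LYP-D3(BJ)/def2-SVP in the gas phase for the vinyl member, -0.6 kcal/mol, and that for the ethyl member, 0.2 kcal/mol, are about the same.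

Where on the path do the two transition states stand? For these structures, by bond order is meant the Wiberg bond order in the IAO basis, by charge the IAO charge, at B3LYP-D3(BJ)/def2-SVP. In the calculation, the transition state is early in both members.

How do the overall progress and the charges on the carbons of the alkene and on the substituted carbon compare? The two members are about the same in the mean share of their change in bond order that the two forming bonds have made, the charge on C7, the charge on C6 and the charge on C9, all at the transition state.

How do C7-C6, on the substituted carbon, and C1-C9 stand against each other? At the transition state of the ethyl member, C1-C9 and C7-C6 are about equally far along.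

How evenly do the bonds change in each member? In the optimised structures, the synchronicity at the transition state of the vinyl member, 0.76, is smaller than that at the transition state of the ethyl member, 0.94.

Where does each reaction end? Once the ring is closed, the calculation has it that the reaction energy in electronic energy between the separate, relaxed molecules of the two sides at ωB97M-V/def2-TZVP//B3LYP-D3(BJ)/def2-SVP in the gas phase for the vinyl member, -68.7 kcal/mol, is higher than that for the ethyl member, -71.9 kcal/mol.

One reacting atom remains, C1, at the other end of the dipole from the changed group. There, the charge on C1 at the transition state of the ethyl member, -0.29 e, is more negative than that at the transition state of the vinyl member, -0.24 e.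

Does the charge on C1 go along with the barrier in this pair?

In this pair the lower barrier in electronic energy above the separated molecules at ωB97M-V/def2-TZVP//B3LYP-D3(BJ)/def2-SVP in the gas phase goes with the less negative charge on C1 at the transition state.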